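Let us start with what you can read straight off the drawing of `CC(N)(O[CH:7](C)C)[C:9](C)=[O:5]`. C7 carries two methyl groups, the hydrogen H7 and the ether oxygen. That oxygen leads to a quaternary carbon bearing a methyl group and an amino group, and this carbon is in turn joined to C9. C9 is the carbon of a ketone: it has a methyl group and a double bond to O5.

What has to happen to reach `CC1(N)O[C:7](C)(C)[C:9]1(C)[OH:5]`? C7-C9 forms. O5-H7 forms. C7-H7 breaks. C9-O5 drops to a single bond. Count the atoms of the new ring in the product: the ether oxygen, the quaternary carbon, C9 and C7, so it has four members. The reacting atoms C7, H7, O5 and C9 themselves make up a ring of four atoms at the transition state.

What would you expect from the structures alone? A forecaster who saw no number reasoned that none of the substituents would offer the hydrogen a polar route as a proton or a hydride. It thought that the four reacting centres would be forced into a tight arrangement with a sharp angle at the hydrogen. The forecaster therefore expected a demanding climb and put a figure on it. On the sequence, the forecaster reasoned that the ketone carbon would be approached by C7 at the outset, so that charge should build on the oxygen until it could pull the hydrogen across. It expected the carbon-carbon bond to change ahead of the oxygen-hydrogen bond. It expected a late transition state, with the ring of the product largely in place. The forecaster pictured a path in two stages through one saddle, ring closure and then hydrogen migration.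

Now walk along the path with me. Two conventions come before any number. For the energies, the level is B3LYP-D3(BJ)/def2-SVP in the gas phase and the energies are given in electronic energy, unless something else is named; a barrier is counted from the minimum at the reactant end of the path. For the bonds, by bond order is meant the Wiberg bond order in the IAO basis.

Look at the hydrogen and its two partners partway up the climb, and at the gap between the two carbons. 51% into the stretch of the path in which the bonds change, the electronic energy at B3LYP-D3(BJ)/def2-SVP in the gas phase stands at 66.9 kcal/mol above the minimum at the reactant end of the path; C7-C9 is 2.01 Å long (bond order 0.17), O5-H7 is 1.61 Å long (0.02), C7-H7 is 1.17 Å long (0.54).

Where does the top of the climb lie? The calculation gives that the transition state lies at 67% of the stretch of the path in which the bonds change. How high is it? The calculation gives an 83.2 kcal/mol barrier in electronic energy above the minimum at the reactant end of the path at B3LYP-D3(BJ)/def2-SVP in the gas phase. On the same geometries, the second level gives an 82.5 kcal/mol barrier in electronic energy above the minimum at the reactant end of the path at ωB97M-V/def2-TZVP//B3LYP-D3(BJ)/def2-SVP in the gas phase. On the height: the blind forecast of 60.0 kcal/mol for the barrier in electronic energy above the minimum at the reactant end of the path at B3LYP-D3(BJ)/def2-SVP in the gas phase came out 23.2 kcal/mol too low.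

What do the bonds look like at the saddle itself? According to the calculation, C7-H7 is further along than C7-C9 at the transition state, and at the transition state, O5-H7 is less advanced than C7-H7. On the position of the saddle: the blind forecast that the transition state would be late does not hold: judged by how far the bond changes have come, the transition state is central.

Next, go to the product end of the stretch and ask where the hydrogen now sits and what has become of the ring. 96% into the stretch of the path in which the bonds change, the electronic energy at B3LYP-D3(BJ)/def2-SVP in the gas phase stands at 42.8 kcal/mol above the minimum at the reactant end of the path; C7-C9 is 1.91 Å long (bond order 0.82), O5-H7 is 0.97 Å long (0.80), C7-H7 is 2.02 Å long (0.01).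

Two questions remain. On the sequence of the two new bonds: the blind forecast that C7-C9 would change before O5-H7 along the path meets numbers that point both ways: the bond orders partway up the climb put C7-C9 ahead, while the lengths near the product end put O5-H7 ahead, so neither bond leads by enough on every measure for a firm call. On the shape of the path: the forecast that the path would run in two stages does not hold: the path has a single stage.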